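Which bonds have to be made and broken in `COC(=O)[c:4]1[n:1][n:6][cH:8][n:7][n:11]1.CC(C)(C)[C:3]#[CH:5]>>COC(=O)[C@:4]12[N:1]=[N:6][C@H:8]([N:7]=[N:11]1)[CH:5]=[C:3]2C(C)(C)C`? As drawn, from left to right, this step is a Diels-Alder reaction of an azine with an alkyne.

C4-C3 and C8-C5 are the two bonds to make, and none breaks as drawn. On the left stand two molecules. The azine is a six-membered ring of four nitrogen atoms and two carbon atoms, with a methyl ester group on one carbon and a hydrogen on the other. The second molecule is a terminal alkyne, with a tert-butyl group on one end of its triple bond and a hydrogen on the other. C4 is the azine carbon that carries the ester group, and C8 is the azine carbon that carries the hydrogen. C3 is the alkyne carbon that carries the tert-butyl group, and C5 is the alkyne carbon that carries the hydrogen. The new bond C4-C3 joins the two carbons with substituents, and the new bond C8-C5 joins the two carbons with hydrogens. C4-N1, C4-N11, N6-C8 and N7-C8 each drop to a single bond, while N1-N6 and N11-N7 each rise to a double bond. C3-C5 drops from a triple to a double bond. On the right stands one bicyclic molecule with C4 and C8 as its bridgeheads. Three bridges of two atoms each link them: N1-N6, N11-N7 and C3-C5. The drawing of the product marks C4 and C8 as stereocentres.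

The geometries, the harmonic frequencies and the energies all come from one level, B3LYP-D3(BJ)/def2-SVP in the gas phase; the class is one in which two molecules become one; a reaction energy here is the product side's energy less the reactant side's, taken between the separate, relaxed molecules of the two sides. The correction of this step is +3.6 kcal/mol: its reaction energy is -40.8 kcal/mol in electronic energy and -37.2 kcal/mol with zero-point energy. The correction is a change in zero-point energy, the energy that every vibration keeps even at absolute zero: one molecule made from two has more vibrations than the two had together. Whatever the class, over 30,156 computed steps in which two molecules become one, the largest with 28 non-hydrogen atoms, the correction has a median of +4.5 kcal/mol, and four in five lie between +3.4 kcal/mol and +5.6 kcal/mol; so the rule by the count of molecules reads, for a step of no known class: its electronic reaction energy plus 4.5 kcal/mol, with 1.1 kcal/mol as the margin. That margin comes from the classes counted, most of them cycloadditions, and holds less often outside them. Counting this class alone, 182 steps give a median correction of +3.5 kcal/mol, four in five between +3.0 kcal/mol and +3.9 kcal/mol; the step told here stands inside that range. The reaction energy with zero-point energy of a further step of this class is estimated as its electronic reaction energy plus 3.5 kcal/mol, the margin being 0.5 kcal/mol, that range's farthest reach from its median, which covers at least four in five of the counted steps; such a margin covers the correction alone and says nothing of how accurate either reaction energy is. On this step the rule by the count of molecules gives -36.3 kcal/mol against -37.2 kcal/mol computed: 0.9 kcal/mol apart, inside the count's margin of 1.1 kcal/mol. The class's rule on this step: -40.8 kcal/mol plus 3.5 kcal/mol gives -37.3 kcal/mol, which lies 0.1 kcal/mol from the computed -37.2 kcal/mol, inside the class's margin of 0.5 kcal/mol; here the class's rule comes nearer.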